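`C=C/[CH:5]=[CH:7]\[CH:4]=[CH:1]/[CH2:3]c1ncco1`

One bond has to break and one has to form: H3-C3 is lost and H3-C5 is the new bond. The step takes `C=C/[CH:5]=[CH:7]\[CH:4]=[CH:1]/[CH2:3]c1ncco1` to `C=C[CH2:5]/[CH:7]=[CH:4]\[CH:1]=[CH:3]\c1ncco1`. H3 passes between the two ends of the carbon chain C3, C1, C4, C7, C5, and the double bonds of that chain shift in the same step: C3-C1 rises to a double bond, C1-C4 drops to a single bond, C4-C7 rises to a double bond, and C7-C5 drops to a single bond. C3 carries a five-membered ring holding one nitrogen and one oxygen, and C5 carries a terminal vinyl group.

The saddle point of this shift and the minima on both sides were optimised at B3LYP-D3(BJ)/def2-SVP, and each other level in this discussion is a single point on those geometries. Two questions are open for this one saddle point. What does a change of level do to the barrier? How high does the barrier then stand at each level? For the numbers that come, unless something else is named, an energy here is an electronic energy at B3LYP-D3(BJ)/def2-SVP in the gas phase, and a barrier is counted from the reactant at its lowest located minimum.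

Taking the levels in turn, in electronic energy in the gas phase, the change from B3LYP-D3(BJ)/def2-SVP to ωB97M-V/def2-TZVP//B3LYP-D3(BJ)/def2-SVP raises the barrier, counted from the reactant at its lowest located minimum, by 3.4 kcal/mol. For the second single-point level, in electronic energy in the gas phase, the change from B3LYP-D3(BJ)/def2-SVP to ωB97X-D/6-311+G(d,p)//B3LYP-D3(BJ)/def2-SVP raises the barrier, counted from the reactant at its lowest located minimum, by 3.0 kcal/mol.

The shifts leave the heights themselves still to be stated. With the saddle point and the minima on both sides kept as optimised at B3LYP-D3(BJ)/def2-SVP, the barrier in electronic energy above the reactant at its lowest located minimum in the gas phase comes to 35.3 kcal/mol at B3LYP-D3(BJ)/def2-SVP, 38.7 kcal/mol at ωB97M-V/def2-TZVP and 38.3 kcal/mol at ωB97X-D/6-311+G(d,p).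

A third question concerns the two sides of the step. As drawn, they are isomers, and each holds three carbon-carbon double bonds outside the ring. In the reactant, C3 stands between the ring and those three double bonds. In the product, C5 stands between the vinyl group and the two double bonds that run on to the ring. What energy separates the two sides? The geometry's own level assigns the step a reaction energy of -0.4 kcal/mol in electronic energy between the separate, relaxed molecules of the two sides at B3LYP-D3(BJ)/def2-SVP in the gas phase. The first single-point level assigns it a reaction energy of -0.3 kcal/mol in electronic energy between the separate, relaxed molecules of the two sides at ωB97M-V/def2-TZVP//B3LYP-D3(BJ)/def2-SVP in the gas phase. The second assigns it a reaction energy of -0.2 kcal/mol in electronic energy between the separate, relaxed molecules of the two sides at ωB97X-D/6-311+G(d,p)//B3LYP-D3(BJ)/def2-SVP in the gas phase.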